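A: The bonds to make and break stand in `[C@@]1([CH2:6]Cc2cc(O)ccc21)(C#N)Cc1ccc(cc1)O.[N:8]1(C(c2c(C1=O)cccc2)=O)[O:1]>>C1[CH:6][C@@](Cc2ccc(O)cc2)(C#N)c2ccc(O)cc12.O=C1c2ccccc2C(=O)[N:8]1[OH:1]`: C6-H6 breaks and H6-O1 forms.

B: What surrounds C6?

A: The substrate holds a five-membered ring fused to a benzene ring. C6 is a carbon of that ring with two hydrogens, H6 among them. One neighbour of C6 is a ring methylene joined to the benzene ring. The other is a quaternary carbon bearing the cyano group and a hydroxybenzyl group.

B: And the other partner?

A: In the phthalimide oxyl, O1 is bonded to N8, and N8 is bonded to two carbonyl carbons. As drawn, the unpaired electron is on O1 among the reactants and on C6 among the products.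

A: The reaction is a hydrogen atom transfer to the phthalimide N-oxyl radical.

B: Then the transition state. How long is the breaking bond there, and how long is the forming one?

A: For the breaking bond, the calculation returns C6-H6 measuring 1.09 Å at the reactant end of the path, against a C6-H6 distance of 1.36 Å at the saddle point. For the forming bond, it has H6-O1 at 1.18 Å at the saddle point, against an H6-O1 distance of 0.98 Å at the path's end.

B: O1 is also bonded to N8. What do the three structures show for N8-O1?

A: The optimised structures have N8-O1 at 1.25 Å in the path's first minimum, an N8-O1 distance of 1.33 Å at the transition state and an N8-O1 distance of 1.36 Å in the path's last minimum.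

B: How high is the step?

A: For the energies, gas-phase free energy (Grimme's treatment of low modes, 298 K, 1 atm) is meant, measured from the two partners' complex. The neural network potential OrbMol v2 yielded coordinates and energies. The potential imitates ωB97M-V with def2-TZVPD. A small network taught on similar steps at the potential's target DFT level corrected the electronic energies. This step has a 24.7 kcal/mol barrier. One arrangement and conformer of the partners was followed, and a lower one may exist.

B: And the products?

A: They come with a 17.4 kcal/mol reaction energy from start to end of the path, where the products lie together as one complex. The thermal terms come from the potential without the correction.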